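The bonds to be made and broken can be read from the labelled drawing: `O=[C:6]=[CH2:4].C[C:5](C)=[C:9]=O>>C[C:5]1(C)[C:6](=O)[CH2:4][C:9]1=O`. The step drawn here, read from left to right, is a [2+2] cycloaddition of two ketenes to a cyclobutane-1,3-dione. C4-C9 is a new bond, joining the methylene end of the parent ketene, `[CH2:4]=[C:6]=O`, to the oxygen-bearing carbon of dimethylketene, `C[C:5](C)=[C:9]=O`. C6-C5 is the other new bond, joining the oxygen-bearing carbon of the parent ketene to the dimethyl carbon of dimethylketene. On the left, C4 is doubly bonded to C6 in one molecule, and C5 is doubly bonded to C9 in the other. C4-C6 drops to a single bond, and C5-C9 drops to a single bond. On the right stands one molecule, `C[C:5]1(C)[C:6](=O)[CH2:4][C:9]1=O`, with a ring of four carbons. C4 carries two hydrogens and C5 carries two methyl groups. C6 and C9 each carry one oxygen, and on the product side they are the two carbonyl carbons of the ring.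

The level is B3LYP-D3(BJ)/def2-SVP in the gas phase, for geometries and harmonic frequencies too; both reaction energies are taken between the separate, relaxed molecules of the two sides, the reactant side's energy being taken off the product side's; in this class two molecules become one; 298.15 K, every species an ideal gas at 1 atm. The electronic reaction energy of this step, -28.7 kcal/mol, becomes -12.9 kcal/mol in free energy: the correction amounts to +15.8 kcal/mol. By itself the entropy term is +13.1 kcal/mol: of two molecules' translation and rotation only one molecule's is left in the product; zero-point energy and thermal enthalpy make up the other +2.7 kcal/mol of the correction. For the 22,021 computed steps of whatever class in which two molecules become one, the largest with 28 non-hydrogen atoms, the corrections centre on a median of +18.1 kcal/mol, with four in five between +16.1 kcal/mol and +19.7 kcal/mol; a step of an unknown class can go by this: add 18.1 kcal/mol to its electronic reaction energy, give or take 2.0 kcal/mol. That count is mostly of cycloadditions, though, and a whole class of any kind can lie outside its margin, often at about 15 kcal/mol. Counting this class alone, 52 steps give a median correction of +16.6 kcal/mol, four in five between +15.8 kcal/mol and +17.3 kcal/mol; the step told here stands at the lower end of that range. Knowing the class sharpens the estimate: add 16.6 kcal/mol to the electronic reaction energy of a further step to reach the one in free energy, margin 0.8 kcal/mol (how far that range reaches from its median); a margin here is on the correction alone, not on the reaction energy's own accuracy. This step by the coarser rule: -10.6 kcal/mol, against -12.9 kcal/mol from the calculation, a gap of 2.3 kcal/mol, outside that rule's margin of 2.0 kcal/mol. The class's rule on this step: -28.7 kcal/mol plus 16.6 kcal/mol gives -12.1 kcal/mol, 0.8 kcal/mol from the computed -12.9 kcal/mol, inside the class's margin of 0.8 kcal/mol; on this step the class's rule is the closer of the two.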